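`CN(C)C[C:9](=O)[C:8](C)(N)[CH3:1]`

The ketone carbon C9 has a fully substituted carbon, C8, on one side and, on the other, a methylene that carries a dimethylamino group: `CN(C)C[C:9](=O)[C:8](C)(N)[CH3:1]>>C[C:8](N)=[CH2:1].CN(C)C[CH:9]=O`. The bonds that change in this step: a carbon-hydrogen bond forms, a carbon-carbon bond breaks, a carbon-hydrogen bond breaks and a carbon-carbon single bond becomes a double bond; the members of its class, steps that start from one molecule, drawn from two public data sets and recomputed here, share this pattern. Membership goes by the changing bonds and by which of them share an atom, not by what else the molecule bears; the largest member has 10 non-hydrogen atoms.

The reactant `CN(C)C[C:9](=O)[C:8](C)([CH3:1])N` is one open-chain molecule that holds a ketone and two amines. C9 carries the oxygen by a double bond, the methylene and C8. The methylene joins C9 to the tertiary nitrogen, which bears two methyl groups. C8 carries no hydrogen: its four neighbours are C9, a primary amino group, an unlabelled methyl group and C1. The primary amine nitrogen therefore stands directly on the reacting atom C8. C1 is the other methyl group on C8, and H1 is one of its three hydrogens. C1 bears no heteroatom: its neighbours are C8 and those three hydrogens. In the reactant, H1 and C9 lie three bonds apart, along the chain through C1 and C8.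

Two bonds break, C1-H1 and C8-C9. C9-H1 forms, and C8-C1 rises to a double bond. At the saddle point, the reacting atoms C1, C8, C9 and H1 form a ring of four atoms. The products are two molecules: the aldehyde `CN(C)C[CH:9]=O`, in which C9 bears the former H1 where it bore C8, and the enamine `[CH2:1]=[C:8](C)N`, in which C8 carries the amino group, the methyl group and a double bond to C1, now a methylene end.

In this class one molecule passes through the saddle point; level, geometries and harmonic frequencies: B3LYP-D3(BJ)/def2-SVP; an ideal gas, 298.15 K, 1 atm; barriers count from the minimum at the reactant end of the path. Three terms lead from the electronic barrier to the free energy of activation: zero-point energy, thermal enthalpy, and minus the temperature times the entropy, each as a change. This step's barrier is 76.2 kcal/mol in electronic energy and 74.3 kcal/mol in free energy: a correction of -1.9 kcal/mol. In the 270 steps counted for this class the median correction is -3.1 kcal/mol, four in five from -6.1 kcal/mol to -2.0 kcal/mol; this step's correction lies over that range. To estimate a further step of this class, take 3.1 kcal/mol off its electronic barrier and expect to be within 3.0 kcal/mol, as for at least four in five counted steps. 76.2 kcal/mol less 3.1 kcal/mol leaves 73.1 kcal/mol; computed: 74.3 kcal/mol; the gap, 1.2 kcal/mol, lies inside the margin; the margin is the longer of that range's two sides from the median, so a step beyond the end nearer the median can still lie inside it.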